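`C1C[C:4]([CH:1]=[CH2:3])=[CH:7]C1.c1coc([CH:5]=[S:2])n1>>c1coc([C@H:5]2[CH2:3][CH:1]=[C:4]3CCC[C@H:7]3[S:2]2)n1`

`C1C[C:4]([CH:1]=[CH2:3])=[CH:7]C1.COC[CH:5]=[S:2]>>COC[C@H:5]1[CH2:3][CH:1]=[C:4]2CCC[C@H:7]2[S:2]1`

Each of the two reactions drawn here, read from left to right, is a hetero-Diels-Alder reaction of a diene with a thiocarbonyl compound.

In both reactions the diene is the same molecule, a cyclopentene ring carrying a vinyl group: C3 is the terminal methylene carbon of the vinyl group, C1 its inner carbon, C4 the ring carbon bearing that group, and C7 the ring carbon doubly bonded to C4. The partner in both has a carbon-sulfur double bond, C5-S2, and one hydrogen on C5. Two bonds form in each reaction, C3-C5 and C7-S2, and every pair of atoms bonded in the reactants stays bonded. C1-C4 rises to a double bond. C3-C1, C4-C7 and C5-S2 each drop to a single bond. The one group that is changed stands on C5, an atom of the new C3-C5 bond. In the oxazol-2-yl member it is a five-membered ring holding oxygen and nitrogen, attached through the carbon between these two heteroatoms; in the methoxymethyl member it is a methylene carbon bearing a methoxy group. Each product is a six-membered ring of C5, C3, C1, C4, C7 and S2, with sulfur between C5 and C7, fused to the five-membered carbon ring along C4-C7.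

No structure is optimised anew for either level: the geometries are those of B3LYP-D3(BJ)/def2-SVP; the barriers are given in electronic energy, in the gas phase; the two barriers have the same kind of zero: the separated molecules; two barriers that lie 1.0 kcal/mol or less apart count as too close to call.

The oxazol-2-yl member comes to a barrier of 4.1 kcal/mol at M06-2X/def2-TZVP, the methoxymethyl member to one of 5.4 kcal/mol: the oxazol-2-yl member has the lower barrier, by 1.3 kcal/mol.

For the oxazol-2-yl member the barrier at ωB97M-V/def2-TZVP is 4.3 kcal/mol, for the methoxymethyl member it is 6.1 kcal/mol: the oxazol-2-yl member has the lower barrier, by 1.8 kcal/mol.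

Going from M06-2X/def2-TZVP to ωB97M-V/def2-TZVP, the barrier of the oxazol-2-yl member moves by +0.2 kcal/mol, that of the methoxymethyl member by +0.7 kcal/mol; the methoxymethyl member's barrier less the oxazol-2-yl member's makes a gap of +1.3 kcal/mol before the change and of +1.8 kcal/mol after, a move of 0.5 kcal/mol.

With 99 pairs of 135 reactions of this class counted, a barrier's move has a median size of 0.7 kcal/mol, a gap's move one of 0.2 kcal/mol, and eight of ten gaps move by no more than 0.3 kcal/mol; the order that is called at M06-2X/def2-TZVP, in 68 pairs, stands at ωB97M-V/def2-TZVP in 63, is turned round in none and is too close to call in 5; this pair is among those counted.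

As for a further pair of this class, the estimate of the gap at ωB97M-V/def2-TZVP is the gap at M06-2X/def2-TZVP, to within 0.3 kcal/mol in eight cases of ten; against a gap's 0.2 kcal/mol, a barrier's own median move is 0.7 kcal/mol: twice as much or more; these numbers leave aside how near either level comes to the truth.

This pair's gap moves by 0.5 kcal/mol, beyond the allowance of 0.3 kcal/mol; and the order stands: the lower barrier is the oxazol-2-yl member's at M06-2X/def2-TZVP and at ωB97M-V/def2-TZVP.

How often such an estimate holds was counted on some computed cases of the class; for further cases it may hold less often.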